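In `COC(=O)[C:2]1=[CH:8][CH:3]=[CH:6][S:1][C:9]1(C)C>>COC(=O)[C:2](/[CH:8]=[CH:3]\[CH:6]=[S:1])=[C:9](C)C`, the saturated ring carbon C9 carries two methyl groups besides its bonds to S1 and C2, and its ring neighbour C2 carries a methyl ester group. The step drawn here, read from left to right, is a six-electron ring opening of a 2H-thiopyran, in which the bond from sulfur to the saturated ring carbon breaks, to an open-chain thiocarbonyl compound with a cis middle double bond. The reactant is a six-membered ring of five carbons and one sulfur, running from S1 through C6, C3, C8 and C2 to C9, with S1-C9 closing it. C6, C3 and C8 each bear one hydrogen, and S1 has two carbon neighbours, C6 and C9. The product is an open chain in which S1 is a terminal atom bonded to C6 alone. At the other end of the chain, C9 bears its two methyl groups, and C2 bears the ester carbon and C8, which places four carbon substituents on the C9-C2 double bond. S1-C9 is gone on the product side, and no new bond joins a pair of atoms that were apart in the reactant. S1-C6 rises to a double bond, C9-C2 rises to a double bond and C8-C3 rises to a double bond. C2-C8 drops to a single bond and C3-C6 drops to a single bond. By reaction energy is meant the difference between the reactant and the product, each at its lowest located minimum; all energies are electronic energies in the gas phase; both levels are run on one set of geometries, from B3LYP-D3(BJ)/def2-SVP. The reaction energy of this step is 15.0 kcal/mol at B3LYP/def2-SVP, 17.8 kcal/mol at B3LYP-D3(BJ)/def2-SVP; that is a shift of +2.8 kcal/mol. For this class (290 counted steps), the shift has a median of +2.7 kcal/mol, eight of ten from +1.4 kcal/mol to +4.0 kcal/mol; among those counted, this step lies inside that span. On a further step of the class, the reaction energy at B3LYP-D3(BJ)/def2-SVP is estimated as the one at B3LYP/def2-SVP plus 2.7 kcal/mol, allowing 1.3 kcal/mol, that span's farthest reach from its median; it is the shift's spread that the margin measures: how near either level comes to the true value is another matter. Applied to this step, the rule turns 15.0 kcal/mol into 17.7 kcal/mol (plus 2.7 kcal/mol), where B3LYP-D3(BJ)/def2-SVP gives 17.8 kcal/mol; 0.1 kcal/mol apart, inside the margin.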